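`C[C:8]([C-:1](C#N)[N+:2](C1CCC1)=[CH2:7])=[O:6]`

A: The one bond to make is C7-O6, in `C[C:8]([C-:1](C#N)[N+:2](C1CCC1)=[CH2:7])=[O:6]>>C[C:8]1=[C:1](C#N)[N:2](C2CCC2)[CH2:7][O:6]1`. No drawn bond breaks outright. N2-C7 drops to a single bond, C8-O6 drops to a single bond, and C1-C8 rises to a double bond.

B: Walk me through the left side, group by group.

A: C1 carries the cyano group and the formal negative charge, and it is joined to both N2 and C8. N2 carries the formal positive charge and the cyclobutyl ring, and its double bond runs to C7, a methylene end. C8 bears a methyl group and is double-bonded to O6.

B: And the right side.

A: O6 is now bonded to both C8 and C7, and N2 is bonded to C1 and C7. The cyano group stays on C1, the methyl group on C8 and the cyclobutyl ring on N2.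

B: Nothing leaves, then.

A: Nothing leaves: both sides hold the same atoms, and the formal charges on C1 and N2 are gone on the right. The ring that the product holds as drawn has five members.

A: As drawn, from left to right, this step is a ring closure of an acyl azomethine ylide to a 4-oxazoline.

B: Then we follow C7 and O6 from the reactant end to the product end. On what footing do the energies stand?

A: Unless the sentence names something else, read every energy as electronic energy at B3LYP-D3(BJ)/def2-SVP in the gas phase and every barrier as measured from the minimum at the reactant end of the path.

B: And the bond orders?

A: Charges are IAO charges and bond orders are Wiberg bond orders in the IAO basis.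

B: Now the path itself.

A: The path runs in one stage.

B: Where does the transition state lie?

A: The transition state comes at 47% of the stretch of the path in which the bonds change.

B: What do C7 and O6 show at that point?

A: The point at 47% of the stretch of the path in which the bonds change has an electronic energy at B3LYP-D3(BJ)/def2-SVP in the gas phase of 8.9 kcal/mol above the minimum at the reactant end of the path, with 2.04 Å for C7-O6 (bond order 0.36).

B: How high is the barrier?

A: The calculation finds a barrier of 8.9 kcal/mol at B3LYP-D3(BJ)/def2-SVP in the gas phase, in electronic energy, above the minimum at the reactant end of the path. Beside it stands a barrier of 7.3 kcal/mol at ωB97M-V/def2-TZVP//B3LYP-D3(BJ)/def2-SVP in the gas phase, in electronic energy, above the minimum at the reactant end of the path.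

B: How far has the bond change come at the transition state?

A: Judged by how far the bond change has come at the transition state, 33% (under 40% early, over 60% late), the transition state is early; the per cent of the stretch says where it lies on the way, which is another measure.

B: Where along the stretch is C7-O6 half changed?

A: C7-O6 is half changed at 61% of the stretch of the path in which the bonds change.

B: And further along, what do C7 and O6 show?

A: The point at 76% of the stretch of the path in which the bonds change has an electronic energy at B3LYP-D3(BJ)/def2-SVP in the gas phase of 5.1 kcal/mol above the minimum at the reactant end of the path, with 1.74 Å for C7-O6 (bond order 0.65). The path goes on beyond the point at 76% of that stretch: the energy there is still 8.8 kcal/mol above the minimum at the product end of the path. The step has a reaction energy of -3.7 kcal/mol at B3LYP-D3(BJ)/def2-SVP in the gas phase, in electronic energy, between the minima at the two ends of the path.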